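Trust the drawing first, and nothing else: `CC(C)/[CH:1]=[S+:3]/[O-:5].O=C(C(F)(F)F)[CH:7]=[CH2:6]>>CC(C)[C@@H:1]1[S:3][O:5][CH2:6][C@@H:7]1C(=O)C(F)(F)F`

Which groups sit on the reacting atoms? C1 carries an isopropyl group and one hydrogen, and it is double-bonded to S3. S3 bears the formal positive charge, and O5, bonded to S3, bears the formal negative charge. In the other molecule, C6 is a methylene end, while C7 carries one hydrogen and a carbonyl group that holds a trifluoromethyl group. What must change? Two bonds must form, C1-C7 and O5-C6. C1-C7 joins the carbon with the isopropyl group to the carbon with the carbonyl group, and O5-C6 joins the oxygen to the methylene end. C1-S3 drops to a single bond, and C7-C6 drops to a single bond. The drawn product holds a five-membered ring with sulfur and oxygen side by side.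

The step drawn here, read from left to right, is a 1,3-dipolar cycloaddition of a sulfine (a thiocarbonyl oxide) to an alkene.

A sceptic wants the terms settled before any number. Throughout, energies are given in electronic energy at B3LYP-D3(BJ)/def2-SVP in the gas phase, unless something else is named, and a barrier is counted from the complex of the two partners. Likewise, charges are IAO charges and bond orders are Wiberg bond orders in the IAO basis.

Where on the path does the transition state lie? The transition state lies at 37% of the stretch of the path in which the bonds change. How far have the bond changes come there? Judged by how far the bond changes have come, the transition state is early. And how high does it stand? The calculation gives a barrier of 8.0 kcal/mol in electronic energy above the complex of the two partners at B3LYP-D3(BJ)/def2-SVP in the gas phase. Beside it stands a barrier of 14.8 kcal/mol in electronic energy above the complex of the two partners at ωB97M-V/def2-TZVP//B3LYP-D3(BJ)/def2-SVP in the gas phase.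

Which new bond has come further at that saddle point, the one at O5 or the one at C1? At the transition state, O5-C6 is further along than C1-C7. Does that settle the question of sequence: do the two bonds change together, or one after the other? Along the path O5-C6 changes before C1-C7. How many stages does the path have, then? The path has a single stage. And where exactly does each new bond reach its midpoint? O5-C6 is half changed at 36% of the stretch of the path in which the bonds change, and C1-C7 is half changed at 65% of that stretch.

Take the distances themselves, O5 to C6 and C1 to C7: 49% into the stretch of the path in which the bonds change, the electronic energy at B3LYP-D3(BJ)/def2-SVP in the gas phase stands at 5.9 kcal/mol above the complex of the two partners; C1-C7 is 2.54 Å long (bond order 0.31), O5-C6 is 1.58 Å long (0.77).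

Keep watching C1, the atom with the isopropyl group, and C7, the atom with the carbonyl group. In the calculation, 100% into that stretch the energy stands at -18.2 kcal/mol; C1-C7 is 1.69 Å long (bond order 0.89), O5-C6 is 1.43 Å long (0.96).

The point at 100% of that stretch is not the path's end: its energy stands 12.7 kcal/mol above the minimum at the product end of the path. In the calculation, the step has a reaction energy of -30.9 kcal/mol in electronic energy between the minima at the two ends of the path at B3LYP-D3(BJ)/def2-SVP in the gas phase. The def2-SVP basis is too small for the bonds of oxidised sulfur. This step's reaction energy is better taken from ωB97M-V/def2-TZVP, which on the same geometries gives -26.4 kcal/mol.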